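`C/[N:4]=[N+:5](\C)[N-:3]C(=O)C(F)(F)F.FC(F)(F)[C:2]#[CH:8]`

Look at the molecule that all four reactions share, `C/[N:4]=[N+:5](\C)[N-:3]C(=O)C(F)(F)F`. It is a chain of three nitrogens. N3 at one end carries the trifluoroacetyl group and a formal negative charge, N5 in the middle carries a methyl group and a formal positive charge, and N4 at the other end carries a methyl group. Facing it stands a terminal alkyne. Its end carbon C8 bears a hydrogen, and its inner carbon C2 bears the group that varies. What happens when the two meet? Here is the case with the trifluoromethyl group: `C/[N:4]=[N+:5](\C)[N-:3]C(=O)C(F)(F)F.FC(F)(F)[C:2]#[CH:8]>>C[N:4]1[N:5](C)[N:3](C(=O)C(F)(F)F)[CH:8]=[C:2]1C(F)(F)F`. Two bonds form, N4-C2 and N3-C8. The triple bond C2-C8 drops to a double bond, and N4-N5 drops to a single bond. The drawn product holds a five-membered ring of N4, N5, N3, C8 and C2, with all three nitrogens neutral.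

What differs from member to member? Only the group on C2, and you will notice that it sits directly on an atom that takes a new bond. You have four alkynes: `[CH:8]#[C:2]C(F)(F)F` with the trifluoromethyl group, `[CH:8]#[C:2]C(F)F` with the difluoromethyl group, `[CH:8]#[C:2]C` with the methyl group and `[CH:8]#[C:2]SC` with the methylthio group. How can you sort them by eye? Three join C2 through a carbon atom, and the methylthio group joins it through sulfur. Among the three, the trifluoromethyl carbon bears three fluorines, the difluoromethyl carbon bears two fluorines and a hydrogen, and the methyl carbon bears three hydrogens.

What should each group do to the barrier? The forecaster reasoned that the three-nitrogen molecule could act both ways. It reasoned that its lone pairs would make it a nucleophile at N3 and N4. It thought that the trifluoroacetyl group and N5 would pull its empty orbital down as well. The forecaster expected that a strongly withdrawing group would lower the acceptor orbital of the alkyne and pair it well with the nitrogen end. It reasoned that the trifluoromethyl group would give the lowest barrier as the strongest acceptor of the set. It expected that the difluoromethyl group would act the same way more weakly with one fluorine fewer. The forecaster argued that the sulfur lone pair would raise the donor orbital of the alkyne and speed the reverse pairing. It expected that the methylthio member would sit between the two fluorinated members, ahead of the difluoromethyl member. The forecaster judged that the methyl group would do nothing to close the orbital gap. It expected that the methyl member would have the highest barrier.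

Now the barriers. Unless something else is named, an energy here is an electronic energy at ωB97M-V/def2-TZVP on geometries from B3LYP-D3(BJ)/def2-SVP in the gas phase, and a barrier is counted from the separated molecules. The blind forecast that the barriers would rise in the order the trifluoromethyl member, the methylthio member, the difluoromethyl member and the methyl member does not hold: in rising order of the barrier in electronic energy above the separated molecules at ωB97M-V/def2-TZVP//B3LYP-D3(BJ)/def2-SVP in the gas phase: the trifluoromethyl member, 7.9 kcal/mol; the difluoromethyl member, 9.2 kcal/mol; the methylthio member, 13.4 kcal/mol; the methyl member, 14.6 kcal/mol. The whole spread comes to a range of 6.7 kcal/mol between the lowest and the highest value of the barrier in electronic energy above the separated molecules at ωB97M-V/def2-TZVP//B3LYP-D3(BJ)/def2-SVP in the gas phase in the series.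

Next, look at the transition state itself. The bond orders are of Wiberg's kind, in the IAO basis, at B3LYP-D3(BJ)/def2-SVP. How far have the two forming bonds come? On average the two forming bonds stand at 30% of their change in bond order at the transition state of the trifluoromethyl member, and on average the two forming bonds stand at 31% of their change in bond order at the transition state of the difluoromethyl member. In the same way, on average the two forming bonds stand at 31% of their change in bond order at the transition state of the methyl member, and on average the two forming bonds stand at 32% of their change in bond order at the transition state of the methylthio member. The transition state is early in all four members.

Are the two bonds evenly matched at that point? For the two members with fluorine, the calculation has a synchronicity of 0.95 at the transition state of the trifluoromethyl member and a synchronicity of 0.94 at the transition state of the difluoromethyl member. The other two members show a synchronicity of 0.99 at the transition state of the methyl member and a synchronicity of 0.96 at the transition state of the methylthio member.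

What about the distances? Take N3-C8, the bond that closes at the carbon with the hydrogen. In rising order of the length of N3-C8 at the transition state: the difluoromethyl member, 2.09 Å, and the methylthio member, 2.10 Å, and the trifluoromethyl member, 2.11 Å, about the same; the methyl member, 2.16 Å. Now set each of these beside N4-C2, the bond that closes at the carbon with the varied group. N4-C2 at the transition state of the trifluoromethyl member, 2.18 Å, is longer than N3-C8, 2.11 Å, and at the transition state of the trifluoromethyl member, N3-C8 and N4-C2 are about equally far along. N4-C2 at the transition state of the difluoromethyl member, 2.19 Å, is longer than N3-C8, 2.09 Å. N4-C2 at the transition state of the methyl member, 2.15 Å, and N3-C8, 2.16 Å, are about the same, and N4-C2 and N3-C8 are about equally far along at the transition state of the methyl member. N3-C8 at the transition state of the methylthio member, 2.10 Å, is shorter than N4-C2, 2.18 Å, and at the transition state of the methylthio member, N3-C8 and N4-C2 are about equally far along.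

Last, the reaction energies. In rising order of the reaction energy in electronic energy between the separate, relaxed molecules of the two sides at ωB97M-V/def2-TZVP//B3LYP-D3(BJ)/def2-SVP in the gas phase: the trifluoromethyl member, -65.2 kcal/mol, and the difluoromethyl member, -64.2 kcal/mol, about the same; the methylthio member, -61.3 kcal/mol; the methyl member, -59.7 kcal/mol. Does the reaction energy go along with the barrier here? Among the four members, in every pair that differs in both, the lower barrier in electronic energy above the separated molecules at ωB97M-V/def2-TZVP//B3LYP-D3(BJ)/def2-SVP in the gas phase goes with the lower reaction energy between the separate, relaxed molecules of the two sides; in one further pair the barrier differs though the reaction energy does not.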